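Notes to self on the double shift in `C[O:5][C:8](C)(C)[CH:2](N)[CH2:3]N`, which gives `C[O:5][CH:2](N)[C:8](C)(C)[CH2:3]N`.

On seeing the structures, the forecaster pictured a swap of two groups across the link between C2 and C8. The methoxy oxygen O5 sits on C8 in the reactant and on C2 in the product. The aminomethyl carbon C3 goes the other way, off C2 and onto C8. That means C8-O5 and C2-C3 break, while C2-O5 and C8-C3 form.

The forecaster reasoned that all four reacting atoms would be partly bonded at once, with both migrating groups in bridging positions. It reasoned that nothing carries a charge, so the electrons should reorganise in a closed loop with no free ion on the way. The forecaster thought the two methyl groups on C8 might take up some positive character there. It thought the amino group on C2 could help an electron-deficient C2 while the oxygen moves across. Neither effect was expected to pay for stretching two single bonds in one go, so the barrier should come out as that of a neutral group exchange on a saturated skeleton.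

For geometry, the forecaster argued that C2-C3 would need a considerable stretch to let C3 bridge over to C8. It expected C2-O5 to be well on the way to its product length at the saddle point. The forecaster judged the energy change of the whole step to be small, so the saddle point should lie in the middle of the path.

Now the calculation, geometry to begin with. The reacting atoms form a ring of four atoms at the saddle point. The carbon-carbon bond that breaks starts with C2-C3 at 1.55 Å at the reactant end of the path, and the optimised saddle point has C2-C3 at 2.22 Å at the transition state. The forecast of 2.15 Å for C2-C3 is 0.07 Å shorter than the calculated value and counts as a hit.

Next the new bond to oxygen. The saddle point shows C2-O5 at 2.42 Å, against C2-O5 at 1.44 Å at the product end of the path. On this distance: the blind forecast of 1.95 Å for C2-O5 at the transition state is 0.47 Å shorter than the calculated value.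

The other two distances complete the ring: C8-C3 at 2.24 Å and C8-O5 at 2.28 Å.

How far has each bond come? A convention for this: by bond order is meant the Wiberg bond order in the IAO basis, by charge the IAO charge, at B3LYP-D3(BJ)/def2-SVP. For the breaking pair, C8-O5 has made 86% of its change in bond order at the transition state, and C2-C3 has made 71% of its change in bond order. For the forming pair, C8-C3 has made 30% of its change in bond order, and C2-O5 has made 6% of its change in bond order. The oxygen carries -0.41 e on O5 at the reactant end of the path and -0.71 e on O5 at the transition state. On average the four forming and breaking bonds stand at 48% of their change in bond order. As to where the saddle point lies, the blind forecast that the transition state would be central holds: this is a central transition state.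

Energies come at the end. Convention: what follows is electronic energy at ωB97M-V/def2-TZVP on geometries from B3LYP-D3(BJ)/def2-SVP in the gas phase wherever nothing else is named, with each barrier counted from the minimum at the reactant end of the path. The step as a whole has a -4.7 kcal/mol reaction energy in electronic energy between the minima at the two ends of the path at ωB97M-V/def2-TZVP//B3LYP-D3(BJ)/def2-SVP in the gas phase. The climb to the four-atom ring is a barrier in electronic energy above the minimum at the reactant end of the path at ωB97M-V/def2-TZVP//B3LYP-D3(BJ)/def2-SVP in the gas phase that comes to 82.7 kcal/mol. For the height, the blind forecast of 50.0 kcal/mol for the barrier in electronic energy above the minimum at the reactant end of the path at ωB97M-V/def2-TZVP//B3LYP-D3(BJ)/def2-SVP in the gas phase lies 32.7 kcal/mol under the calculated value.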